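`O=C1NC[C:9](=[O:2])CCN1[C@@H]1O[C@H](CO)[C@@H](O)[C@H]1O.[FeH2:7]<-1<-2(<-[P:4](C)(C)CC[NH:3]2CC[P:6]1(C)C)<-[C-]#[O+]`

Start with what stays the same on both sides of the step: the sugar with its hydroxyl groups, the urea in its ring, and H7a on Fe7. Here is the whole step: `O=C1NC[C:9](=[O:2])CCN1[C@@H]1O[C@H](CO)[C@@H](O)[C@H]1O.[FeH2:7]<-1<-2(<-[P:4](C)(C)CC[NH:3]2CC[P:6]1(C)C)<-[C-]#[O+]>>[FeH+:7]<-1<-2(<-[P:6](C)(C)CC[NH:3]2CC[P:4]1(C)C)<-[C-]#[O+].O=C1NC[C@H:9]([O-:2])CCN1[C@@H]1O[C@H](CO)[C@@H](O)[C@H]1O`. What happens here is a hydride transfer from iron to a carbonyl carbon, which gives an ion pair. By the drawing, C9-H7b forms, and Fe7-H7b breaks. Behind both geometries and energies stands a neural network potential named OrbMol v2. What sits on the metal? At the start Fe7 carries carbon monoxide and an amine pincer with two dimethylphosphino arms. Fe7 also carries H7b and H7a. At the start the two molecules form one complex.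

The forecaster was given the drawing, the kind of step, the method and a note on the starting form, and no number. The forecaster read the metal as a neutral low-spin dihydride, with H7b and H7a opposite each other, each weakening the other's bond to Fe7, and took H7b to be unusually hydridic, pushed further by the electron-rich phosphino arms and the amine donor. Carbon monoxide, the only acceptor on iron, seemed to do little to hold H7b back, and once H7b had left, H7a could stabilise the cationic centre left behind. The forecaster judged the ketone a plain aliphatic one, fairly unhindered at C9, with the ring urea withdrawing electrons only slightly. It reasoned that the decisive group was N3-H3, which would hold O2 as charge built, making the step a bifunctional outer-sphere transfer that stopped at a hydrogen-bonded ion pair, perhaps with extra help from the urea hydrogen and the sugar hydroxyls. Charge separation was costly in the gas phase, the forecaster reasoned, but a tight contact pair would recover most of that cost. It therefore expected a modest barrier and a mildly uphill step. For a slightly endothermic step it also expected a saddle point somewhat early to central, with Fe7-H7b only modestly stretched and the new contact from C9 to H7b still long, though this reasoning was mistaken, since by Hammond's postulate an uphill step points to a later saddle, not an earlier one.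

Now turn to the calculation. OrbMol v2 aims to copy ωB97M-V/def2-TZVPD, and a small network taught at that level on similar steps corrected its electronic energies. The complex was taken as a singlet throughout. Barriers count from the starting minimum, in gas-phase electronic energy. The step crosses a 4.0 kcal/mol barrier. Just one starting conformer and arrangement of the partners was followed. Counted from the start, the final form is 2.9 kcal/mol lower, and the end then faces a return barrier of 6.9 kcal/mol. The electronic energies include no zero-point energy, while a hydrogen moves in this step. This is one step of the cycle, from a complex treated as already formed.

What does the transferring hydrogen look like in flight? At the transition state C9-H7b comes to 1.72 Å, and Fe7-H7b measures 1.66 Å at the saddle. At the transition state O2···H3 is 1.85 Å, and at the transition state N3-H3 reads 1.03 Å. At the saddle point O2-C9 comes to 1.24 Å. Fe7-H7a is 1.54 Å at the saddle, and Fe7-N3 comes to 2.07 Å in the transition state. Fe7-P4 is 2.18 Å in the transition state, and at the transition state Fe7-P6 comes to 2.18 Å. Bond lengths at the start and the end are left out, as too few were checked. The step ends at an ion pair, in which O2 is held by H3 on N3. The drawing omits it, but at the end H7b is still held by Fe7 as well.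

How did the forecast do? The forecast of 11.0 kcal/mol for the barrier was 7.0 kcal/mol too high. The guess of 5.0 kcal/mol for end minus start lay 7.9 kcal/mol too high. The forecast of 1.65 Å for C9-H7b at the saddle turned out 0.07 Å too short, and for Fe7-H7b at the saddle the guess, 1.66 Å, equals what was computed.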